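On seeing `C[C:2](=[CH2:4])[C:3](F)=[CH2:5].C/[N:7]=[CH:1]/C1CC1>>C[C:2]1=[C:3](F)[CH2:5][C@H:1](C2CC2)[N:7](C)[CH2:4]1`, the forecaster reasoned that an imine with only a methyl group on nitrogen and a cyclopropyl group on carbon would react reluctantly. The step drawn here, read from left to right, is a hetero-Diels-Alder reaction of a diene with a heterodienophile. Partner A is `[CH2:4]=[C:2](C)[C:3](=[CH2:5])F`, which bears C2, C3, C4 and C5, and partner B is `C/[N:7]=[CH:1]/C1CC1`, which bears C1 and N7. In the drawing, C2 carries a methyl group and C3 a fluorine atom, while C4 and C5 are the two methylene ends of the diene. On the other side, N7 carries a methyl group and C1 a cyclopropyl group, and these two atoms are joined by a double bond. C5-C1 and C4-N7 are the two new bonds of a six-membered ring, C3-C2 rises to a double bond, and C5-C3, C2-C4 and C1-N7 each drop to a single bond.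

The forecaster thought that the fluorine atom on C3 would push lone-pair density toward C5. It reasoned that the methyl group on C2 would do the same more weakly toward C4. The forecaster concluded that C5 attacking C1 would be the best match of nucleophilic and electrophilic ends. It expected C5-C1 to be the more advanced bond at the transition state and C4-N7 to be clearly longer. The forecaster pictured both new bonds as partly formed and the ring as not yet puckered into its product shape. It concluded that the transition state would be central. The forecaster argued that an unactivated imine would already bring an electronic barrier of its own. It reasoned that losing the rotational and translational freedom of two molecules would add an entropic term to the free-energy barrier.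

The first matter to establish is what kind of stationary point connects the two sides. The calculation locates a saddle point with a single imaginary frequency of 482i cm-1. It is an exo structure in which the reacting atoms form a ring of six atoms, and everything that follows belongs to this exo path alone. The path has a single stage.

The new bonds are the natural place to begin, starting with the contact between the methylene end C5 and C1. The optimised saddle point has a C5-C1 distance of 2.61 Å at the transition state. The forecast of 2.15 Å for C5-C1 is 0.46 Å shorter than the calculated value. The contact between the methylene end C4 and the nitrogen atom comes next, and the same structure has a C4-N7 distance of 1.83 Å. The forecast of 2.45 Å for C4-N7 is 0.62 Å longer than the calculated value. The path ends in the product `C[C:2]1=[C:3](F)[CH2:5][C@H:1](C2CC2)[N:7](C)[CH2:4]1`, with a C5-C1 distance of 1.55 Å at the product end of the path and a C4-N7 distance of 1.45 Å.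

Distances alone leave open how much bonding each contact carries. Bond orders are Wiberg bond orders in the IAO basis and charges are IAO charges, at B3LYP-D3(BJ)/def2-SVP. At the saddle point the forming bonds stand at a C5-C1 bond order of 0.22 at the transition state and a C4-N7 bond order of 0.55. What has become of the bonds of the reactants at that point? Within partner A the saddle point has a C3-C2 bond order of 1.29 at the transition state, a C5-C3 bond order of 1.55 and a C2-C4 bond order of 1.32. In partner B it has a C1-N7 bond order of 1.55. Expressed as progress along the path, C5-C1 has made 23% of its change in bond order, and C4-N7 has made 55% of its change in bond order. The forecast that C5-C1 would be the more advanced bond and C4-N7 the longer one does not hold. The motion across the saddle point can be read in the same terms: of the stretching of the two forming bonds in the imaginary mode, C5-C1 makes up 15%, and of the stretching of the two forming bonds in the imaginary mode, C4-N7 makes up 85%. On average the two forming bonds stand at 39% of their change in bond order at the transition state. The blind forecast that the transition state would be central does not hold: this is an early transition state. As for the sequence, along the path C4-N7 changes before C5-C1.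

Energies now enter the discussion, and the level is ωB97M-V/def2-TZVP//B3LYP-D3(BJ)/def2-SVP in the gas phase, the energies are given in free energy (low modes after Grimme, 1 atm) and a barrier is counted from the separated molecules, unless something else is named. What do the two molecules bring to the encounter in their frontier orbitals? Partner A has the HOMO of partner A at -6.6 eV at B3LYP-D3(BJ)/def2-SVP and the LUMO of partner A at -1.0 eV at B3LYP-D3(BJ)/def2-SVP. Partner B has the HOMO of partner B at -6.7 eV at B3LYP-D3(BJ)/def2-SVP and the LUMO of partner B at 0.1 eV at B3LYP-D3(BJ)/def2-SVP. Across the pair, the gap from the HOMO of partner A to the LUMO of partner B at B3LYP-D3(BJ)/def2-SVP, 6.6 eV, is larger than the gap from the HOMO of partner B to the LUMO of partner A at B3LYP-D3(BJ)/def2-SVP, 5.7 eV. At the saddle point itself, partner B has given up 0.11 e of charge at the transition state, and partner A has taken up 0.11 e of charge at the transition state.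

What does the encounter cost, and what does it return? On the cost side, the electronic distortion energy of partner A at B3LYP-D3(BJ)/def2-SVP in the gas phase, 21.8 kcal/mol, is larger than that of partner B, 5.8 kcal/mol. The return is an electronic interaction energy of -8.8 kcal/mol between the two distorted partners at the transition state at B3LYP-D3(BJ)/def2-SVP in the gas phase. The climb in electronic energy comes out as a barrier of 18.9 kcal/mol at B3LYP-D3(BJ)/def2-SVP in the gas phase, in electronic energy, above the separated molecules.

How does a continuum medium act on that barrier? The barrier, counted from the separated molecules, rises by 1.3 kcal/mol on the way from the gas phase into a conductor-like polarizable continuum model of acetonitrile, at B3LYP-D3(BJ)/def2-SVP, in electronic energy. With the other model of that medium, the barrier, counted from the separated molecules, moves by 0.2 kcal/mol on the way from the gas phase into the SMD (solvation model based on density) continuum model of acetonitrile, at B3LYP-D3(BJ)/def2-SVP, in electronic energy: the two values count as about the same. Turning to the second medium, the barrier, counted from the separated molecules, moves by 0.7 kcal/mol on the way from the gas phase into a conductor-like polarizable continuum model of toluene, at B3LYP-D3(BJ)/def2-SVP, in electronic energy: the two values count as about the same. With its other model, the barrier, counted from the separated molecules, moves by 0.2 kcal/mol on the way from the gas phase into the SMD (solvation model based on density) continuum model of toluene, at B3LYP-D3(BJ)/def2-SVP, in electronic energy: the two values count as about the same.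

For the step as a whole, the calculation arrives at a -13.5 kcal/mol reaction energy at ωB97M-V/def2-TZVP//B3LYP-D3(BJ)/def2-SVP in the gas phase, in free energy (low modes after Grimme, 1 atm), between the separate, relaxed molecules of the two sides. That leaves the height of the free-energy barrier across the functionals on hand. One set of structures, the saddle point and the minima on both sides as optimised at B3LYP-D3(BJ)/def2-SVP, gives a barrier in free energy (low modes after Grimme, 1 atm) above the separated molecules in the gas phase of 34.1 kcal/mol at B3LYP-D3(BJ)/def2-SVP, 37.8 kcal/mol at M06-2X/6-311+G(d,p), 31.8 kcal/mol at PBE0-D3(BJ)/def2-SVP, 39.1 kcal/mol at ωB97X-D/6-311+G(d,p) and 40.6 kcal/mol at ωB97M-V/def2-TZVP. The blind forecast of 34.0 kcal/mol for the barrier in free energy (low modes after Grimme, 1 atm) above the separated molecules at ωB97M-V/def2-TZVP//B3LYP-D3(BJ)/def2-SVP in the gas phase lies 6.6 kcal/mol under the calculated value.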